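Notes to self on `[N-:5]=[N+:6]=[O:9].CC(=O)O[C:2]1=[CH:1]CCCC1>>CC(=O)O[C@:2]12CCCC[C@H:1]1[N:5]=[N:6][O:9]2`. Read the drawing before anything else. In `CC(=O)O[C:2]1=[CH:1]CCCC1` the ring double bond is C2-C1. C2 carries the oxygen of the acetate group and one ring methylene; C1 carries a hydrogen and the other ring methylene. The carbocycle is six-membered as drawn. The other molecule, `[N-:5]=[N+:6]=[O:9]`, is a chain of three atoms: N5 at one end with the formal negative charge, N6 in the middle with the formal positive charge, O9 at the other end.

In the product `CC(=O)O[C@:2]12CCCC[C@H:1]1[N:5]=[N:6][O:9]2` two bonds are new: O9-C2 forms and N5-C1 forms. C2-C1 drops to a single bond, and O9-N6 drops to a single bond too. N5 and N6 are drawn with a double bond on both sides of the arrow. At the saddle point the reacting atoms C1, C2, O9, N6 and N5 form a ring of five atoms. The acetate group ends up on C2, a ring-fusion carbon that then holds two oxygens.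

The saddle point and the minima on both sides were optimised at B3LYP-D3(BJ)/def2-SVP; the other two levels are single points on those geometries. Convention for these notes: energies are given in electronic energy at B3LYP-D3(BJ)/def2-SVP in the gas phase, unless something else is named, and a barrier is counted from the separated molecules.

What is open: how does the barrier differ when the level is swapped, and by how much at each of the two?

Shifts come before absolute values. For one swap, set against B3LYP-D3(BJ)/def2-SVP, M06-2X/6-311+G(d,p)//B3LYP-D3(BJ)/def2-SVP raises the barrier, counted from the separated molecules, by 4.2 kcal/mol, both in electronic energy in the gas phase. For the other swap, set against B3LYP-D3(BJ)/def2-SVP, ωB97X-D/def2-TZVP//B3LYP-D3(BJ)/def2-SVP raises the barrier, counted from the separated molecules, by 9.6 kcal/mol, both in electronic energy in the gas phase.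

How high is the barrier itself at each of the three levels? In the same order of levels, on the geometries optimised at B3LYP-D3(BJ)/def2-SVP, the saddle point's and those of the minima on both sides, the barrier in electronic energy above the separated molecules in the gas phase comes to 24.7 kcal/mol at B3LYP-D3(BJ)/def2-SVP, 28.8 kcal/mol at M06-2X/6-311+G(d,p) and 34.3 kcal/mol at ωB97X-D/def2-TZVP.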